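What barrier does the step `CC(=O)O[C@@H]1C[C@@:7]2(C)[N:3]=[CH:9][C@@H:5]1[N:8]=[N:6]2>>CC(=O)O[C@@H]1C[C:7](C)=[N:3][CH:9]=[CH:5]1.[N:8]#[N:6]` have at the level of its geometry, and what do other levels give for the same saddle point?

Two bonds have to break, C7-N6 and N8-C5, and no two atoms that were apart become bonded. C7-N3 rises to a double bond, C5-C9 rises to a double bond, C9-N3 drops to a single bond, and N6-N8 rises to the triple bond of dinitrogen. In the reactant, the bridgehead atoms C7 and C5 are joined by three bridges: N3 and C9, N6 and N8, and a two-carbon bridge that holds the acetate ester group. C7 carries the methyl group. Once N6 and N8 depart as dinitrogen, a six-membered ring remains. As drawn, from left to right, this step is a retro-Diels-Alder loss of dinitrogen from the bicyclic adduct of an azine and an alkene.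

The saddle point and the minima on both sides were optimised at B3LYP-D3(BJ)/def2-SVP, and each other level is a single point on those geometries. How high does the saddle point stand at each level, what reaction energy goes with it, and how far does each single point stand from the geometry's own level? The level is B3LYP-D3(BJ)/def2-SVP in the gas phase and the energies are given in electronic energy, unless something else is named; a barrier is counted from the reactant at its lowest located minimum.

The geometry's own level assigns the step a barrier of 6.3 kcal/mol in electronic energy above the reactant at its lowest located minimum at B3LYP-D3(BJ)/def2-SVP in the gas phase. The first single point returns a barrier of 5.2 kcal/mol in electronic energy above the reactant at its lowest located minimum at B3LYP-D3(BJ)/def2-TZVP//B3LYP-D3(BJ)/def2-SVP in the gas phase. The second comes to a barrier of 9.1 kcal/mol in electronic energy above the reactant at its lowest located minimum at M06-2X/6-31G(d)//B3LYP-D3(BJ)/def2-SVP in the gas phase. The third yields a barrier of 11.0 kcal/mol in electronic energy above the reactant at its lowest located minimum at ωB97X-D/def2-SVP//B3LYP-D3(BJ)/def2-SVP in the gas phase. The fourth gives the step a barrier of 9.8 kcal/mol in electronic energy above the reactant at its lowest located minimum at ωB97M-V/def2-TZVP//B3LYP-D3(BJ)/def2-SVP in the gas phase.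

Now the reaction energies, in the same order of levels. The geometry's own level assigns the step a -33.1 kcal/mol reaction energy in electronic energy between the separate, relaxed molecules of the two sides at B3LYP-D3(BJ)/def2-SVP in the gas phase. The first single point returns a -39.3 kcal/mol reaction energy in electronic energy between the separate, relaxed molecules of the two sides at B3LYP-D3(BJ)/def2-TZVP//B3LYP-D3(BJ)/def2-SVP in the gas phase. The second comes to a -31.5 kcal/mol reaction energy in electronic energy between the separate, relaxed molecules of the two sides at M06-2X/6-31G(d)//B3LYP-D3(BJ)/def2-SVP in the gas phase. The third yields a -31.4 kcal/mol reaction energy in electronic energy between the separate, relaxed molecules of the two sides at ωB97X-D/def2-SVP//B3LYP-D3(BJ)/def2-SVP in the gas phase. The fourth gives the step a -36.1 kcal/mol reaction energy in electronic energy between the separate, relaxed molecules of the two sides at ωB97M-V/def2-TZVP//B3LYP-D3(BJ)/def2-SVP in the gas phase.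

That leaves the shifts of the barrier, taken level by level. For the first single point, set against B3LYP-D3(BJ)/def2-SVP, B3LYP-D3(BJ)/def2-TZVP//B3LYP-D3(BJ)/def2-SVP lowers the barrier, counted from the reactant at its lowest located minimum, by 1.1 kcal/mol, both in electronic energy in the gas phase. For the second, set against B3LYP-D3(BJ)/def2-SVP, M06-2X/6-31G(d)//B3LYP-D3(BJ)/def2-SVP raises the barrier, counted from the reactant at its lowest located minimum, by 2.8 kcal/mol, both in electronic energy in the gas phase. For the third, set against B3LYP-D3(BJ)/def2-SVP, ωB97X-D/def2-SVP//B3LYP-D3(BJ)/def2-SVP raises the barrier, counted from the reactant at its lowest located minimum, by 4.7 kcal/mol, both in electronic energy in the gas phase. For the fourth, set against B3LYP-D3(BJ)/def2-SVP, ωB97M-V/def2-TZVP//B3LYP-D3(BJ)/def2-SVP raises the barrier, counted from the reactant at its lowest located minimum, by 3.5 kcal/mol, both in electronic energy in the gas phase.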